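`C/[N+:2]([CH2-:3])=[CH:8]\[C:4](C)=O.C[C:1]#[CH:9]`

Start with the groups you can read off the drawing: an acetyl group on C8, a methyl group on N2, and a methyl group on C1 of the partner, in `C/[N+:2]([CH2-:3])=[CH:8]\[C:4](C)=O.C[C:1]#[CH:9]>>C[N:2]1[CH2:3][CH:9]=[C:1](C)[C@H:8]1[C:4](C)=O`. The step drawn here, read from left to right, is a 1,3-dipolar cycloaddition of an azomethine ylide to an alkyne.

What is each molecule? The ylide, `[CH2-:3]/[N+:2](C)=[CH:8]/[C:4](C)=O`, has N2 at its centre, with a formal positive charge. N2 bears its methyl group and is joined to two carbons: C3, a methylene end with a formal negative charge, and C8, joined to N2 by a double bond. C8 bears one hydrogen and the acetyl group, whose carbonyl carbon is C4. The alkyne, `[CH:9]#[C:1]C`, has C1 and C9 joined by a triple bond. C1 bears the methyl group; C9 bears one hydrogen and is the end of the chain.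

Which end meets which? Read the labels in the product: the carbon with the acetyl group is bonded to the carbon with the methyl group, and the methylene end is bonded to the alkyne's terminal carbon. So two bonds form: C8-C1 forms, and C3-C9 forms. C1-C9 drops from a triple to a double bond.

What is new in `C[C:4](=O)[C@@H:8]1[C:1](C)=[CH:9][CH2:3][N:2]1C`? A five-membered ring closes, made of N2, C3, C9, C1 and C8. The ylide brings three of these atoms and the alkyne brings two. N2 now has three single bonds and no formal charge, C3 is a ring methylene with no formal charge, and C8 is a stereocentre bearing one hydrogen and the acetyl group, which stays outside the ring.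

Geometries from B3LYP-D3(BJ)/def2-SVP; on them electronic energies in the gas phase, barriers from the separated molecules. This step's barrier is 2.9 kcal/mol at B3LYP-D3(BJ)/def2-SVP and 5.7 kcal/mol at B3LYP-D3(BJ)/def2-TZVP: it moves by +2.8 kcal/mol. Among the 49 steps of its class computed alike the median move is +2.6 kcal/mol; between +2.1 kcal/mol and +3.0 kcal/mol lie eight of ten: this step lies inside that span. The barrier at B3LYP-D3(BJ)/def2-SVP with the class's median added came within 0.5 kcal/mol of the barrier at B3LYP-D3(BJ)/def2-TZVP in eight of ten or more of these steps: allow for as much on a next step of the class. On this step itself 2.9 kcal/mol with the median added gives 5.5 kcal/mol, 0.2 kcal/mol from the 5.7 kcal/mol at B3LYP-D3(BJ)/def2-TZVP: within that allowance; without the median added the miss is 2.8 kcal/mol; this step is itself among the 49 steps counted.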